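What does the transition state of this step look like, and what does it cost to get there?

Begin with what the forecaster could see, and what it could not. It had the structures, the bonds that change, the level and the medium, and it had no number of the calculation. The reaction as drawn is `[C-:1]#[O+:8].N[N:7](O)[CH:5]=O>>N[N:7](O)[C:1](=[O:8])[CH:5]=O`. Here partner A is `[C-:1]#[O+:8]`, which bears C1 and O8, and partner B is `N[N:7](O)[CH:5]=O`, which bears C5 and N7. In partner B, N7 bears an amino group and a hydroxyl group and is bonded to the formyl carbon C5. In the product, C1 stands between N7 and C5 and keeps O8 as its carbonyl oxygen. Two bonds form, C1-C5 and N7-C1, and one breaks, N7-C5.

The forecaster pictured C1 bridging N7 and C5 in a three-centre arrangement. It judged that C1 would be weakly nucleophilic and that partner A would be reluctant to accept electron density. The forecaster reasoned that the lone pair of N7 would be delocalised into the formyl carbonyl, which would make N7-C5 costly to sever. It argued that this lost delocalisation and the bending of linear partner A would both have to be paid before much new bonding accrued, but it was mistaken about the bending, since partner A is diatomic and has no angle to bend. From those costs the forecaster inferred a figure for the barrier. It judged the reaction roughly thermoneutral, so it expected a transition state neither clearly early nor clearly late. Both the forming and the breaking bonds should be substantially but incompletely developed. The forecaster guessed one length for N7-C1 as a forming partial bond and another for N7-C5 as a stretched bond.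

Now to the calculation. The structure it locates carries a single imaginary frequency of 330i cm-1. The orbitals of the separated partners come next: the gap from the HOMO of partner A to the LUMO of partner B at B3LYP-D3(BJ)/def2-SVP, 10.3 eV, is larger than the gap from the HOMO of partner B to the LUMO of partner A at B3LYP-D3(BJ)/def2-SVP, 5.8 eV.

From here on, what follows is electronic energy at ωB97M-V/def2-TZVP on geometries from B3LYP-D3(BJ)/def2-SVP in the gas phase wherever nothing else is named, with each barrier counted from the separated molecules. The optimisation level alone offers a 48.6 kcal/mol barrier in electronic energy above the separated molecules at B3LYP-D3(BJ)/def2-SVP in the gas phase. Where does that energy go? The electronic distortion energy of partner B at B3LYP-D3(BJ)/def2-SVP in the gas phase, 35.0 kcal/mol, is larger than that of partner A, 0.8 kcal/mol. In full, the 0.8 kcal/mol of electronic energy to distort partner A, the 35.0 kcal/mol of electronic energy to distort partner B and the electronic interaction energy of 12.8 kcal/mol between them add up to the barrier of 48.6 kcal/mol in electronic energy above the separated molecules at B3LYP-D3(BJ)/def2-SVP in the gas phase. For the climb that your question asks about, the calculation arrives at a 55.8 kcal/mol barrier in electronic energy above the separated molecules at ωB97M-V/def2-TZVP//B3LYP-D3(BJ)/def2-SVP in the gas phase. The blind forecast of 50.0 kcal/mol for the barrier in electronic energy above the separated molecules at ωB97M-V/def2-TZVP//B3LYP-D3(BJ)/def2-SVP in the gas phase came out 5.8 kcal/mol too low.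

Turn to the geometry, beginning with the new bond to N7. The product has N7-C1 measuring 1.37 Å at the product end of the path. The optimised saddle point has N7-C1 measuring 1.80 Å at the transition state. The forecast of 1.75 Å for N7-C1 came out 0.05 Å too short, which counts as a hit.

The bond that breaks sets out from N7-C5 measuring 1.36 Å at the reactant end of the path. At the saddle point the calculation has N7-C5 measuring 1.64 Å at the transition state. The forecast of 1.85 Å for N7-C5 came out 0.21 Å too long.

That leaves the look of the whole structure, and for it we need a measure of how far each bond has come. Here by bond order is meant the Wiberg bond order in the IAO basis, by charge the IAO charge, at B3LYP-D3(BJ)/def2-SVP. C1-C5 stands at 87% of its change in bond order at the transition state. For the bond to N7, N7-C1 stands at 41% of its change in bond order. For the bond being severed, N7-C5 stands at 47% of its change in bond order. On average the three forming and breaking bonds stand at 58% of their change in bond order. The blind forecast that the transition state would be central holds: the saddle point is central.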